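`CN1[CH2:5][CH:2]=[C:6](c2cccc(Cl)c2)[CH2:9]1`

Take the ring as drawn and look beside its reacting atoms: a nitrogen carrying a methyl group is flanked by two methylene carbons, C5 and C9, and C9 is joined to C6, which bears a meta-chlorophenyl group. The reaction is `CN1[CH2:5][CH:2]=[C:6](c2cccc(Cl)c2)[CH2:9]1>>Cn1[cH:5][cH:2][c:6](-c2cccc(Cl)c2)[cH:9]1.[H][H]`. The step drawn here, read from left to right, is a loss of dihydrogen from a five-membered ring (a 1,4-elimination across the ring). What is the reactant, then? You have a five-membered ring of the nitrogen, C5, C2, C6 and C9, with one ring double bond, C2-C6, and C2 carries one hydrogen. Which hydrogens leave? One comes from each methylene: H5 from C5 and H9 from C9. The C5-H5 and C9-H9 bonds break, and the new H5-H9 bond forms, giving dihydrogen. What happens in the ring? C5-C2 rises to a double bond, C6-C9 rises to a double bond, and C2-C6 drops to a single bond. You now have a pyrrole ring, in which C5 and C9 each bear one hydrogen. Barriers from the reactant at its lowest located minimum, in electronic energy, in the gas phase, on geometries optimised at B3LYP-D3(BJ)/def2-SVP. Between M06-2X/def2-TZVP and ωB97M-V/def2-TZVP this step's barrier moves by -0.9 kcal/mol: from 48.8 kcal/mol to 47.9 kcal/mol. The class's own record, 266 steps computed alike: a median move of -1.1 kcal/mol, eight of ten from -1.7 kcal/mol to -0.9 kcal/mol: this step lies at the upper edge of that span. The ωB97M-V/def2-TZVP barrier of a next step computed alike is estimated from its M06-2X/def2-TZVP barrier by adding the class's median, and 0.6 kcal/mol is the allowance: for eight of ten or more of the counted steps the allowance was enough. With nothing added this step's barriers at M06-2X/def2-TZVP and at ωB97M-V/def2-TZVP lie 0.9 kcal/mol apart; the sum comes to 47.7 kcal/mol with the median, 0.2 kcal/mol away: within the allowance. The 266 steps counted include this step.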